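Here is the structure you asked about: `O=C1N=C(N[CH2:6][C@H:1]2[CH2:3][N:4]([CH3:7])[CH2:5][CH2:2][CH2:8]2)S/C1=C\c1ccc(-c2cccc(Cl)c2)o1`. Behind the structures and energies stands OrbMol v2, a neural network potential. Your question was how this molecule moves and what the motion costs, and the answer sits at one end of the drawing, in the saturated ring. Walk there from the other end. Begin at the phenyl ring with its chlorine, which is bonded to a furan. The furan's other carbon beside oxygen carries a methine, and a double bond joins that methine to a five-membered ring holding sulfur, nitrogen and a carbonyl group. The ring carbon between sulfur and nitrogen bears an amino nitrogen, and this nitrogen leads to the methylene C6. C6 is bonded to C1, and here the moving part begins: C1-C3-N4-C5-C2-C8, six atoms closed into a ring by the bond C8-C1. N4 carries the methyl group C7, C1 carries the whole chain we just walked, and C3, C5, C2 and C8 are plain methylenes.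

The step is a piperidine ring moving out of its chair. Every atom stays bonded as drawn; the ring folds about its own bonds, and the groups on C1 and N4 ride along.

The drawing leaves several questions open. How do C6 and C7 stand in the starting chair? Is that chair the lower of the two? What shape does the ring reach, and what happens at N4 along the way? What does the step cost, and how far does it carry the ring?

Take the shape first, point by point. C6 on C1 is axial and C7 on N4 is equatorial in the starting chair. Whether this chair is the lower of the two was not computed. The two minima are a chair and a twist-boat. The ring's puckering amplitude moves from 0.56 Å through 0.59 Å in the transition state to 0.79 Å. The angle sum at N4 moves from about 330° through 329° in the transition state to about 335°.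

The potential aims to copy ωB97M-V in def2-TZVPD. With the shapes in hand, turn to the cost. Barriers count from the first minimum, in gas-phase electronic energy. The way up passes through a saddle point 8.8 kcal/mol above the start. One initial conformer underlies the barrier. The second minimum sits 4.1 kcal/mol above the first. The twist-boat then has a return barrier of 4.7 kcal/mol. The step ends short of the inverted chair, which was not calculated.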